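`C[Si](C)(C)[C:7](=[O:5])[CH:8]=[C:9]=[O:4].C[CH:6]=[O:3]>>C[Si](C)(C)[C:7]1=[CH:8][C:9](=[O:4])[O:3][C@H:6](C)[O:5]1`

`Fc1c(F)c(F)c([C:7]([CH:8]=[C:9]=[O:4])=[O:5])c(F)c1F.C[CH:6]=[O:3]>>C[C@@H:6]1[O:5][C:7](c2c(F)c(F)c(F)c(F)c2F)=[CH:8][C:9](=[O:4])[O:3]1`

One class holds both reactions shown: taken from left to right as drawn, either one is a [4+2] cycloaddition of an alpha-oxoketene with a carbonyl compound to a 1,3-dioxin-4-one.

The trimethylsilyl member and the pentafluorophenyl member have the same aldehyde on the left-hand side, with a methyl group on C6 and its carbonyl group between C6 and O3. Beside it in each stands an alpha-oxoketene, whose chain runs from the ketone carbon C7, double-bonded to O5, through C8 to the ketene carbon C9, which carries O4. The right-hand side of each holds one molecule with a six-membered ring. The ring atoms, in sequence, are O5, C7, C8, C9, O3 and C6. This molecule has two bonds that the left-hand side lacks: O5-C6 forms and C9-O3 forms. No pair of bonded atoms comes apart. O5-C7 drops to a single bond, C8-C9 drops to a single bond, C6-O3 drops to a single bond, and C7-C8 rises to a double bond. The one group that is changed stands on C7: a trimethylsilyl group, attached through its silicon atom, in the trimethylsilyl member, and a pentafluorophenyl group, attached through a ring carbon, in the pentafluorophenyl member. On the left-hand side this group sits on the ketone carbon. On the right-hand side it sits on the same atom, now a ring atom. C7 is thus an atom whose bonds change on both counts, O5-C7 and C7-C8, and it lies next to O5, an end of the new bond O5-C6. Neither new bond touches C7 itself.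

Gas phase and electronic energy are common to the four reaction energies; the four numbers rest on the structures optimised at B3LYP-D3(BJ)/def2-SVP; one definition serves both members: right-hand side less left-hand side, taken between the separate, relaxed molecules of the two sides; which member has the lower, that is the more negative, reaction energy is said only for differences above 1.0 kcal/mol. At M06-2X/def2-TZVP, -38.8 kcal/mol is computed as the reaction energy of the trimethylsilyl member, -34.4 kcal/mol as that of the pentafluorophenyl member; the trimethylsilyl member's reaction energy is the lower of the two, by 4.4 kcal/mol. For the reaction energy at ωB97M-V/def2-TZVP the calculation returns -37.1 kcal/mol for the trimethylsilyl member and -32.3 kcal/mol for the pentafluorophenyl member: a difference of 4.8 kcal/mol, and the trimethylsilyl member lies lower. On paper, the pentafluorophenyl member's reaction forwards and the trimethylsilyl member's backwards add up to an exchange, whose energy is the pentafluorophenyl member's reaction energy less the trimethylsilyl member's. Between M06-2X/def2-TZVP and ωB97M-V/def2-TZVP the shifts in reaction energy are +1.7 kcal/mol for the trimethylsilyl member, +2.1 kcal/mol for the pentafluorophenyl member; with its sign, the difference is +4.4 kcal/mol before and +4.8 kcal/mol after the change, 0.4 kcal/mol apart. Within the class (828 counted pairs from 470 reactions), the median sizes are 1.9 kcal/mol for the shift of a reaction energy and 0.3 kcal/mol for the change of a difference; in eight pairs out of ten the change stays at 0.5 kcal/mol or less; a lower member is named at M06-2X/def2-TZVP in 571 pairs; at ωB97M-V/def2-TZVP that member stays lower in 531, gives way in none, and the call is too close in 40; the pairs counted for the class include this pair. Looking ahead to the next pair of this class, carry the difference at M06-2X/def2-TZVP over unchanged; eight times out of ten the difference at ωB97M-V/def2-TZVP lies within 0.5 kcal/mol of that; the ranking is kept in 531 of 571 ranked pairs; one reaction energy alone shifts by 1.9 kcal/mol in the median, at least double the 0.3 kcal/mol of a difference; agreement between the two settings is counted; the accuracy of either level is a separate matter. Carried over unchanged, this pair's difference would be off by 0.4 kcal/mol, within the 0.5 kcal/mol allowed; the trimethylsilyl member stays the lower member, at M06-2X/def2-TZVP and at ωB97M-V/def2-TZVP.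

How often such an estimate holds was counted on some computed cases of the class; for further cases it may hold less often.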